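Question: in `COc1cccc([S@@:9](=[O:5])[S:8][CH:7](C)C)c1>>COc1cccc([S:9][OH:5])c1.C[C:7](C)=[S:8]`, H7-O5 has to be made and H7-C7 and S8-S9 have to be broken; what does this step consist of, and how high is its barrier? The step drawn here, read from left to right, is a syn elimination of a thiosulfinate over five centres, giving a thiocarbonyl compound and a sulfenic acid. The reactant `COc1cccc([S@@:9](=[O:5])[S:8][CH:7](C)C)c1` has S9 as its stereocentre, bearing O5 through a drawn double bond, S8 through a single bond, and an aryl ring with a methoxy group meta to S9. S8 is bonded to C7, a secondary carbon that bears two methyl groups and H7. At the saddle point the reacting atoms H7, O5, S9, S8 and C7 form a ring of five atoms. S9-O5 drops to a single bond, and C7-S8 rises to a double bond. The sulfenic acid `COc1cccc([S:9][OH:5])c1` has a new hydroxyl group, O5 with the former H7, on S9, which now bears the aryl ring and O5 alone. In `C[C:7](C)=[S:8]`, C7 has the two methyl groups and S8 as its only neighbours. The geometries come from B3LYP-D3(BJ)/def2-SVP; the barriers, electronic energies in the gas phase, count from the reactant at its lowest located minimum. At M06-2X/def2-TZVP this step's barrier is 28.3 kcal/mol, at ωB97M-V/def2-TZVP 30.5 kcal/mol: a move by +2.2 kcal/mol. In its class 96 steps are computed alike, median move +2.1 kcal/mol; eight of ten are found in the span from +1.8 kcal/mol to +2.2 kcal/mol: this step lies at the upper edge of that span. For a next step of this class computed alike: add the class's median to the barrier at M06-2X/def2-TZVP and allow for 0.3 kcal/mol: in eight of ten or more of these steps the sum lay that near the barrier at ωB97M-V/def2-TZVP. With nothing added this step's barriers at M06-2X/def2-TZVP and at ωB97M-V/def2-TZVP lie 2.2 kcal/mol apart; the sum with the median is 30.4 kcal/mol, 0.1 kcal/mol the distance left: within the allowance. None of the 96 steps counted is this step.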